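Which bonds does the step `C=C[N:1]=[N+:8]=[N-:5].C/[CH:6]=[CH:7]\[N+](=O)[O-]>>C=C[N:1]1[N:8]=[N:5][C@@H:7]([N+](=O)[O-])[C@H:6]1C` make and break, and what stands at its reacting atoms?

The step drawn here, read from left to right, is a 1,3-dipolar cycloaddition of an azide to an alkene.

The bonds to be made are N1-C6 and N5-C7, and no bond breaks as drawn. C6-C7 and N1-N8 each drop to a single bond. One molecule is a vinyl azide, its chain of three nitrogens running N1, N8, N5, with a formal positive charge on N8 and a formal negative charge on N5. The vinyl group sits on N1, while N5, at the open end of the chain, carries no substituent. The other molecule is an alkene with a methyl group and a hydrogen on C6, and a nitro group and a hydrogen on C7; the methyl and nitro groups stand cis across C6-C7. N1 bonds to the methyl-bearing carbon and N5 to the nitro-bearing carbon. The product is a neutral five-membered ring of N1, N8, N5, C7 and C6, in which C6 and C7 are stereocentres.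

The level is B3LYP-D3(BJ)/def2-SVP throughout, and the kind of energy is electronic; every structure stays as optimised in the gas phase; a solvent model changes the energy alone; each barrier stands above the separated molecules. The barrier of this step is 12.8 kcal/mol in the gas phase, 13.0 kcal/mol in a conductor-like polarizable continuum model of toluene, and the shift is +0.2 kcal/mol. With 759 steps of this class counted, the barrier shifts by a median of +0.9 kcal/mol, in eight of ten steps by +0.4 kcal/mol to +1.6 kcal/mol; this step belongs to those counted and lies below that span. When a further step of the class is taken up, the barrier in the conductor-like model of toluene is estimated as the one in the gas phase plus 0.9 kcal/mol; the margin that goes with the estimate is 0.7 kcal/mol (so far does the span reach from its median); the margin tells how well the one medium's barrier can stand in for the other's, nothing on the continuum model's accuracy; at 0.7 kcal/mol the margin is over half of the median's 0.9 kcal/mol: the rule says which way the barrier shifts rather than how far. Taking this step as the case, 12.8 kcal/mol plus 0.9 kcal/mol is 13.7 kcal/mol; the barrier computed in the conductor-like model of toluene is 13.0 kcal/mol, and that leaves 0.7 kcal/mol, inside the margin; had nothing been added, only 0.2 kcal/mol would lie between the two: this step is served better without the rule; a step past the span's end nearer the median may still be inside the margin, which goes by the longer side.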